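`Cl[C:6]1=[CH:9][CH2:13][CH2:4][CH:2]=[CH:5]1.N#C/[CH:10]=[CH:7]\C#N`

Chlorine on C6 and a cyano group on each of C10 and C7 are the groups that sit on or next to the reacting atoms in `Cl[C:6]1=[CH:9][CH2:13][CH2:4][CH:2]=[CH:5]1.N#C/[CH:10]=[CH:7]\C#N>>Cl[c:6]1[cH:9][cH:13][cH:4][cH:2][cH:5]1.N#C[CH2:10][CH2:7]C#N`. As drawn, from left to right, this step is a transfer of two hydrogens from a dihydroarene to an alkene, drawn as one step.

The hydrogens come from `Cl[C:6]1=[CH:9][CH2:13][CH2:4][CH:2]=[CH:5]1`, a six-membered ring of C6, C9, C13, C4, C2 and C5. Its two double bonds, C6-C9 and C2-C5, are joined through the single bond C5-C6, and the chlorine stands on C6, inside that diene unit. C9, C5 and C2 carry one hydrogen each. C13 and C4 are the two ring methylene carbons, bonded to each other, with C13 also bonded to C9 and C4 also bonded to C2. The hydrogens that react are H13 on C13 and H4 on C4; each of these carbons bears one further hydrogen whose bond stays as it is. Counted along the ring, the chlorine-bearing C6 is two bonds from C13 and three bonds from C4.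

The partner that takes up the hydrogens is `N#C/[CH:10]=[CH:7]\C#N`, an alkene drawn cis, with C10-C7 as its double bond and one hydrogen and one cyano group on each of C10 and C7.

Two bonds break, H13-C13 and C4-H4. Two bonds form, H13-C10 and H4-C7, and C10-C7 drops to a single bond. In the ring, C13-C4, C13-C9, C4-C2 and C5-C6 gain double-bond character, while C2-C5 and C6-C9, drawn double in the reactant, become bonds of a benzene ring. That new ring is `Cl[c:6]1[cH:9][cH:13][cH:4][cH:2][cH:5]1`, with chlorine on C6 and one hydrogen each on C13 and C4. The other product is `N#C[CH2:10][CH2:7]C#N`, whose C10 and C7 now each bear two hydrogens and one cyano group.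

Counted from the separated molecules; in this class two molecules meet at the saddle point; all at B3LYP-D3(BJ)/def2-SVP in the gas phase, the geometries and harmonic frequencies too. Vibrations keep half a quantum each even at absolute zero: the zero-point energy; its change on the way to the saddle point goes into the barrier. A correction of -3.3 kcal/mol leads from 20.8 kcal/mol in electronic energy to 17.5 kcal/mol with zero-point energy. Four in five of 33 counted reactions of the class show a correction from -3.5 kcal/mol to -2.4 kcal/mol, median -3.2 kcal/mol. Taking 3.2 kcal/mol off the electronic barrier of each of these reactions gave the one with zero-point energy to within 0.8 kcal/mol in at least four cases in five: the margin to keep. Here: 20.8 kcal/mol less 3.2 kcal/mol leaves 17.6 kcal/mol, against 17.5 kcal/mol computed: 0.1 kcal/mol apart, inside the margin. With the geometries unchanged, a better level, ωB97M-V/def2-TZVP, gives this step an electronic barrier of 31.6 kcal/mol.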